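`Cl[C:7]#[N+:2][O-:1].COc1ccc(C[C:9]#[CH:4])cc1>>COc1ccc(C[c:9]2[o:1][n:2][c:7](Cl)[cH:4]2)cc1`

`[CH:7]#[N+:2][O-:1].COc1ccc(C[C:9]#[CH:4])cc1>>COc1ccc(C[c:9]2[o:1][n:2][cH:7][cH:4]2)cc1`

One class holds both reactions shown: taken from left to right as drawn, either one is a 1,3-dipolar cycloaddition of a nitrile oxide to an alkyne.

Same in both: the alkyne partner, a terminal alkyne with hydrogen on C4 and, on C9, a methylene that links it to a benzene ring carrying a methoxy group para to that link. Left-hand side, chloro member: this alkyne plus the nitrile oxide with a chlorine atom on C7. Left-hand side, hydrogen member: the same alkyne plus the nitrile oxide with a hydrogen atom on C7. Each nitrile oxide is a chain C7, N2, O1, with a triple bond C7-N2, a formal plus on N2 and a formal minus on O1. Right-hand side, for each member: one neutral molecule with a five-membered ring of O1, N2, C7, C4 and C9, the methylene and its benzene ring now hanging on C9 of that ring. Going by the drawing, two bonds form, the same two in both members: C7-C4 and O1-C9. They close the ring. Gone are the triple bonds C7-N2 and C4-C9; each of those atom pairs is now joined by a ring bond. The formal charges on N2 and O1 are gone as well. The changed group: chlorine in the chloro member, hydrogen in the hydrogen member. It sits directly on C7, one of the atoms whose bonds change, on both sides of the reaction; on the right-hand side C7 is the ring carbon between N2 and C4.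

Neither the kind of energy nor the level changes: each number is an electronic reaction energy at B3LYP-D3(BJ)/def2-SVP; right-hand side less left-hand side, taken between the separate, relaxed molecules of the two sides: that is either member's reaction energy; lower means more negative or less positive, and a lower member is named only where the two differ by more than 1.0 kcal/mol; the same structures, those optimised in the gas phase, are used in both media.

Taken in the gas phase, the reaction energy is -93.9 kcal/mol in the chloro member's case and -84.3 kcal/mol in the hydrogen member's; the two differ by 9.6 kcal/mol, with the chloro member the lower.

For the reaction energy in a conductor-like polarizable continuum model of acetonitrile the calculation returns -92.5 kcal/mol for the chloro member and -82.4 kcal/mol for the hydrogen member, so that the chloro member lies 10.1 kcal/mol lower.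

Subtracting the chloro member's reaction energy from the hydrogen member's gives the energy of a formal exchange: the hydrogen member's reaction forwards, the chloro member's backwards.

The chloro member's reaction energy shifts by +1.4 kcal/mol between the gas phase and the conductor-like model of acetonitrile; the hydrogen member's shifts by +1.9 kcal/mol: the difference goes from +9.6 kcal/mol to +10.1 kcal/mol, a change of 0.5 kcal/mol.

The count for this class covers 101 pairs built from 82 reactions: this change of medium shifts a reaction energy by 2.1 kcal/mol and the difference within a pair by 0.4 kcal/mol, median sizes; in eight pairs out of ten the difference changes by at most 0.9 kcal/mol; of 61 pairs with a lower member in the gas phase, that member is still the lower in the conductor-like model of acetonitrile in 55, the other one in none, and the call is too close in 6; that count includes this pair.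

For one more pair from the class, take the difference in the conductor-like model of acetonitrile to be its value in the gas phase: within 0.9 kcal/mol of that value eight times out of ten; the ranking is kept in 55 of 61 ranked pairs; the 0.4 kcal/mol of a difference compares with 2.1 kcal/mol for a reaction energy on its own: at least double; what is measured is the change of medium, not the error of the continuum model.

This pair: a change of 0.5 kcal/mol in the difference, within the 0.9 kcal/mol that covers eight pairs in ten; in the gas phase as in the conductor-like model of acetonitrile, the lower reaction energy belongs to the chloro member.

How often such an estimate holds was counted on some computed cases of the class; for further cases it may hold less often.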